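The bonds to make in `C[N+:4](=[CH2:3])[N-:1]C(=O)C(F)(F)F.CS[C:5]#[C:6]C>>CS[C:5]1=[C:6](C)[N:1](C(=O)C(F)(F)F)[N:4](C)[CH2:3]1` are C3-C5 and N1-C6, and no bond breaks outright. C3-N4 drops to a single bond. C5-C6 starts as the triple bond of the alkyne and stands as the double bond of the ring in the drawn product.

The step drawn here, read from left to right, is a 1,3-dipolar cycloaddition of an azomethine imine to an alkyne.

Now the partners, atom by atom. In `[CH2:3]=[N+:4](C)[N-:1]C(=O)C(F)(F)F`, N4 carries the formal plus charge, a methyl group and the double bond to C3, the methylene end. N1 is bonded to N4, carries the formal minus charge and bears the trifluoroacetyl group. In `C[C:6]#[C:5]SC`, C5 bears the methylthio group and C6 bears a methyl group, so the two ends of the triple bond carry different groups. The pairing is fixed by the drawing: C3 joins the sulfur-bearing carbon C5, and N1 joins the methyl-bearing carbon C6. The drawn product `CS[C:5]1=[C:6](C)[N:1](C(=O)C(F)(F)F)[N:4](C)[CH2:3]1` contains a five-membered ring of two nitrogens and three carbons. The trifluoroacetyl group stays on N1 and the methylthio group stays on C5.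

Conventions, noted once for these notes. Unless something else is named, an energy here is an electronic energy at B3LYP-D3(BJ)/def2-SVP in the gas phase and a barrier is counted from the complex of the two partners. Also, by bond order is meant the Wiberg bond order in the IAO basis. The path has a single stage.

Three things to pin down at the saddle point: where it lies, how far the new bonds have come, and how high it stands.

Where on the path does the transition state lie? 29% of the stretch of the path in which the bonds change lies before the transition state.

How far have the two forming bonds come there? The two forming bonds have made 22% of their change in bond order at the transition state, on average: by that measure (under 40% early, over 60% late) it is early; where it lies on the way, in per cent of the stretch, is another measure.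

The atoms to look at in that structure are C3 with C5, and N1 with C6. 29% into the stretch of the path in which the bonds change, the electronic energy at B3LYP-D3(BJ)/def2-SVP in the gas phase stands at 7.9 kcal/mol above the complex of the two partners; C3-C5 is 2.30 Å long (bond order 0.26), N1-C6 is 2.38 Å long (0.20).

How high is this saddle point? The calculation gives a barrier of 7.9 kcal/mol at B3LYP-D3(BJ)/def2-SVP in the gas phase, in electronic energy, above the complex of the two partners. Beside it stands a barrier of 9.9 kcal/mol at ωB97M-V/def2-TZVP//B3LYP-D3(BJ)/def2-SVP in the gas phase, in electronic energy, above the complex of the two partners.

Next stop on the far side of the saddle point, with the eye again on C3 with C5 and on N1 with C6. 74% into the stretch of the path in which the bonds change, the electronic energy at B3LYP-D3(BJ)/def2-SVP in the gas phase stands at 25.8 kcal/mol below the complex of the two partners; C3-C5 is 1.60 Å long (bond order 0.92), N1-C6 is 1.81 Å long (0.74).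

At 74% of that stretch the path is not yet at its end: the energy there lies 35.4 kcal/mol above the minimum at the product end of the path. The step as a whole comes out with a reaction energy of -61.2 kcal/mol at B3LYP-D3(BJ)/def2-SVP in the gas phase, in electronic energy, between the minima at the two ends of the path.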